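`C(=O)(Cn1c2[n:3]ccc(Cl)c2nc1-c1ccc(cc1)Cl)N(C)C.C[CH2:4][Br:9]`

Two bonds are at stake, N3-C4 and C4-Br9, one to be made and one to be broken, and the reaction as drawn names them: `C(=O)(Cn1c2[n:3]ccc(Cl)c2nc1-c1ccc(cc1)Cl)N(C)C.C[CH2:4][Br:9]>>c1cc(Cl)ccc1-c1n(CC(N(C)C)=O)c2c(c(Cl)cc[n+:3]2[CH2:4]C)n1.[Br-:9]`. N3-C4 forms and C4-Br9 breaks. In the reactants N3 is an uncharged ring nitrogen with no substituent, and C4 is the methylene carbon of the bromoethane. In the products N3 bears the ethyl group and a formal positive charge, and Br9 stands alone as bromide.

The drawing shows a substitution of halide by a pyridine-type nitrogen.

Before any number means something, three things have to be known. How high is the barrier of this step? In which kind of energy is that height stated? From which zero is it counted?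

Throughout, barriers start from the separate molecules, as gas-phase electronic energy, if nothing else is said. The origin of the energies and structures is a neural network potential named OrbMol v2. The saddle point of this step carries a 26.2 kcal/mol barrier, in electronic energy, above the separate molecules. The path started from a single initial conformer.

That figure contains electronic energy alone. What does the height become once the kind of energy changes? The treatment of low modes after Grimme gives each vibration an entropy between that of a harmonic oscillator and that of a free rotor, closer to the rotor the softer the vibration, while zero-point energy and enthalpy stay harmonic. The same saddle point then carries a 40.6 kcal/mol barrier, in free energy (low modes treated after Grimme, at 298 K and 1 atm), above the separated molecules. On the scale of free energy, the barrier counted from the isolated molecules lies 14.4 kcal/mol above its value in electronic energy.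

Now the zero. Two partners offer two places to count from: the molecules apart, or the minimum they form with each other. How far apart do those two zeros lie? The second zero gives a 34.5 kcal/mol barrier, in electronic energy, above the complex of both partners. Counting from the partners' complex instead of the isolated molecules adds 8.3 kcal/mol to the electronic barrier. In free energy the same zero gives a 35.6 kcal/mol barrier, in free energy, above the complex of the two partners. The potential imitates ωB97M-V in def2-TZVPD.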